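Let us put the step on the board and read it slowly: `C[C:6]([CH:4]=[CH2:7])=[CH2:1].c1ccc([CH:5]=[S:8])cc1>>C[C:6]1=[CH:4][CH2:7][S:8][C@H:5](c2ccccc2)[CH2:1]1`. Partner A is `[CH2:7]=[CH:4][C:6](=[CH2:1])C`, which bears C1, C4, C6 and C7, and partner B is `[S:8]=[CH:5]c1ccccc1`, which bears C5 and S8. We start with the frontier orbitals of these two molecules. Partner A brings the HOMO of partner A at -6.4 eV at B3LYP-D3(BJ)/def2-SVP and the LUMO of partner A at -0.7 eV at B3LYP-D3(BJ)/def2-SVP. Partner B brings the HOMO of partner B at -6.0 eV at B3LYP-D3(BJ)/def2-SVP and the LUMO of partner B at -2.7 eV at B3LYP-D3(BJ)/def2-SVP. Which occupied orbital lies nearer to which empty one? The gap from the HOMO of partner A to the LUMO of partner B at B3LYP-D3(BJ)/def2-SVP, 3.7 eV, is smaller than the gap from the HOMO of partner B to the LUMO of partner A at B3LYP-D3(BJ)/def2-SVP, 5.2 eV.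

The step drawn here, read from left to right, is a hetero-Diels-Alder reaction of a diene with a thiocarbonyl compound.

Now we go through the drawing atom by atom. C1 and C7 are the two methylene ends of partner A, C6 carries the methyl group, and C4 carries one hydrogen. In partner B, C5 carries one hydrogen and the phenyl ring, and it is double-bonded to S8. Two bonds form, C1-C5 and C7-S8, and a six-membered ring closes. C1-C6 and C4-C7 each drop to a single bond, C5-S8 drops to a single bond, and C6-C4 rises to a double bond. That leaves us with plain questions. How wide are the gaps across the new bonds at the saddle point? How far has each bond come? Which partner gives electrons? How high is the climb, and where does the step end?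

At the saddle point the reacting atoms form a ring of six atoms, and the shape is endo, with phenyl as the reference group. The optimised structure has lengths of 2.25 Å for C1-C5 and 2.49 Å for C7-S8 at the transition state. For comparison, the finished ring has a C1-C5 distance of 1.55 Å at the product end of the path and a C7-S8 distance of 1.86 Å.

The bond orders are of Wiberg's kind, in the IAO basis and the charges are IAO charges, at B3LYP-D3(BJ)/def2-SVP. Turning to the new bonds, the bond order of C1-C5 at the transition state, 0.36, and that of C7-S8, 0.36, are about the same. At the transition state, C1-C5 and C7-S8 are about equally far along, and on average the two forming bonds stand at 35% of their change in bond order at the transition state. We also read off a synchronicity of 1.00 at the transition state. The drawn double bonds stand at a C1-C6 bond order of 1.47 at the transition state, a C4-C7 bond order of 1.55 and a C5-S8 bond order of 1.45. The central bond shows a C6-C4 bond order of 1.32. Where does this structure lie between the two ends? The transition state is early, and the path runs in one stage.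

Next we follow the electrons across the gap between the partners: partner A has given up 0.16 e of charge at the transition state, and partner B has taken up 0.16 e of charge at the transition state.

Now for the climb. Unless something else is named, an energy here is an electronic energy at ωB97M-V/def2-TZVP on geometries from B3LYP-D3(BJ)/def2-SVP in the gas phase and a barrier is counted from the separated molecules. Here the calculation gives a barrier of 8.8 kcal/mol in electronic energy above the separated molecules at ωB97M-V/def2-TZVP//B3LYP-D3(BJ)/def2-SVP in the gas phase. What does it cost to bend each partner into shape? The electronic distortion energy of partner A at B3LYP-D3(BJ)/def2-SVP in the gas phase, 16.3 kcal/mol, is larger than that of partner B, 5.9 kcal/mol. The 16.3 kcal/mol of electronic energy to distort partner A, the 5.9 kcal/mol of electronic energy to distort partner B and the electronic interaction energy of -19.1 kcal/mol between them add up to the barrier of 3.1 kcal/mol in electronic energy above the separated molecules at B3LYP-D3(BJ)/def2-SVP in the gas phase.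

Where does the step end? The closed ring stands at a reaction energy that comes to -40.1 kcal/mol in electronic energy between the separate, relaxed molecules of the two sides at ωB97M-V/def2-TZVP//B3LYP-D3(BJ)/def2-SVP in the gas phase.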